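In `C[N:4]([C:1](OC1CC1)=[O:8])[Si:2](C)(C)C>>C/[N:4]=[C:1](\OC1CC1)[O:8][Si:2](C)(C)C`, Si2-N4 has to break and Si2-O8 has to form: what are the two molecules, and what does this change at N4, C1 and O8?

As drawn, from left to right, this step is a 1,3-shift of a silyl group from nitrogen to oxygen.

Start on the left. The reactant is a carbamate in which N4 has three partners: a methyl group, the trimethylsilyl group through Si2, and C1. C1 is the carbonyl carbon, doubly bonded to O8 and singly bonded to the oxygen of a cyclopropyloxy group. The ring of that group has three carbons. O8 has one partner here, C1.

On the right stands a molecule with no carbonyl group. C1 is doubly bonded to N4 and carries two singly bound oxygens, O8 and the cyclopropyloxy oxygen. O8 links C1 to Si2, and N4 has two partners, C1 and its methyl group. Si2 has four neighbours on each side: three methyl carbons, with N4 on the left and O8 on the right.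

The two molecules are isomers, and neither carries a formal charge. Between them, N4-C1 rises to a double bond and C1-O8 drops to a single bond.

One set of geometries, optimised at B3LYP-D3(BJ)/def2-SVP, serves both levels; the energies are electronic, in the gas phase; by reaction energy is meant the difference between the reactant and the product, each at its lowest located minimum. From B3LYP-D3(BJ)/def2-SVP to B3LYP-D3(BJ)/def2-TZVP this step's reaction energy goes from 11.1 kcal/mol to 9.5 kcal/mol, a shift of -1.6 kcal/mol. Among the 198 steps counted for this class, the shift has a median of -1.7 kcal/mol, eight of ten from -2.3 kcal/mol to -1.5 kcal/mol; this step is among those counted and lies inside that span. For a further step of this class, the class's rule gives its reaction energy at B3LYP-D3(BJ)/def2-TZVP as the one at B3LYP-D3(BJ)/def2-SVP less 1.7 kcal/mol, allowing 0.6 kcal/mol, that span's farthest reach from its median; that margin is on the change of level alone. Applied to this step, the rule turns 11.1 kcal/mol into 9.4 kcal/mol (less 1.7 kcal/mol); the value computed at B3LYP-D3(BJ)/def2-TZVP is 9.5 kcal/mol, a gap of 0.1 kcal/mol, inside the margin.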